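`CC(C)C/[CH:8]=[CH:4]/[CH2:7][SiH:1](C)C>>CC(C)C[C@H:8]([CH:4]=[CH2:7])[SiH:1](C)C`

`COC(OC)/[CH:8]=[CH:4]/[CH2:7][SiH:1](C)C>>COC(OC)[C@H:8]([CH:4]=[CH2:7])[SiH:1](C)C`

One class holds both reactions shown: taken from left to right as drawn, either one is a 1,3-silyl shift of an allylsilane.

One group on C8 is the whole change between the two structures: the isobutyl member carries an isobutyl group there, the dimethoxymethyl member a dimethoxymethyl group. The isobutyl group is tied to C8 through a methylene carbon, the dimethoxymethyl group through a carbon bearing two methoxy groups. On the left-hand side of both members, a dimethylsilyl group is bonded through Si1 to the methylene carbon C7, C7 is bonded to C4, and C4 is joined to C8 by a double bond. Each right-hand side is an isomer of its left-hand side: a terminal alkene with its methylene end at C7, and silicon on C8. Si1-C8 is the new bond and Si1-C7 is lost. C7-C4 rises to a double bond, and C4-C8 drops to a single bond. On the right-hand side, C8 bears four different groups and is drawn with one configuration. The changed group sits on C8 on both sides, directly on an atom whose bonds change. On the left-hand side, C8 is a carbon of the double bond, with C4 and C7 between it and Si1. On the right-hand side, the group shares C8 with Si1 and C4.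

Lower means more negative or less positive, and a lower member is named only where the two differ by more than 1.0 kcal/mol; the four reaction energies are electronic energies, computed for the gas phase; both reaction energies are defined alike: the difference between the reactant and the product, each at its lowest located minimum, with the left-hand side subtracted; the structures of reactants and products were optimised once, at B3LYP-D3(BJ)/def2-SVP, and both levels use them.

At M06-2X/def2-TZVP, 2.6 kcal/mol is computed as the reaction energy of the isobutyl member, -0.1 kcal/mol as that of the dimethoxymethyl member; the two differ by 2.7 kcal/mol, with the dimethoxymethyl member the lower.

At ωB97M-V/def2-TZVP the isobutyl member shows a reaction energy of 2.6 kcal/mol, the dimethoxymethyl member one of -0.2 kcal/mol: a difference of 2.8 kcal/mol, and the dimethoxymethyl member lies lower.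

Subtracting the isobutyl member's reaction energy from the dimethoxymethyl member's gives the energy of a formal exchange: the dimethoxymethyl member's reaction forwards, the isobutyl member's backwards.

As the level changes, the isobutyl member's reaction energy shifts by 0.0 kcal/mol, the dimethoxymethyl member's by -0.1 kcal/mol; with its sign, the difference is -2.7 kcal/mol before and -2.8 kcal/mol after the change, 0.1 kcal/mol apart.

In this class, where 245 pairs of 186 reactions are counted, this change of level shifts a reaction energy by 0.5 kcal/mol and the difference within a pair by 0.2 kcal/mol, median sizes; in eight pairs out of ten the difference changes by at most 0.6 kcal/mol; 123 pairs can be ranked at M06-2X/def2-TZVP, and at ωB97M-V/def2-TZVP the ranking is unchanged in 99, reversed in none and lost, as too close, in 24; this pair was itself counted.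

On a further pair from this class, the difference at M06-2X/def2-TZVP is kept as the estimate at ωB97M-V/def2-TZVP, with 0.6 kcal/mol either way covering eight cases out of ten; of the 123 ranked pairs the ranking survives in 99; for a single reaction energy the median shift is 0.5 kcal/mol, two times the difference's 0.2 kcal/mol or more; the 0.6 kcal/mol reflects how the differences scatter, not how accurate either level is.

This pair's own difference changes by 0.1 kcal/mol between the two settings, within the rule's 0.6 kcal/mol; the dimethoxymethyl member stays the lower member, at M06-2X/def2-TZVP and at ωB97M-V/def2-TZVP.

How often such an estimate holds was counted on some computed cases of the class; for further cases it may hold less often.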